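`[CH:2]#[N+:5][S-:7].COC(=O)O[CH:8]=[C:6](C)C>>COC(=O)O[C@H:8]1[S:7][N:5]=[CH:2][C:6]1(C)C`

`[CH:2]#[N+:5][S-:7].C[C:6](C)=[CH:8]C=O>>C[C:6]1(C)[CH:2]=[N:5][S:7][C@@H:8]1C=O`

The two reactions drawn here belong to one class: read from left to right, each is a 1,3-dipolar cycloaddition of a nitrile sulfide to an alkene.

One change separates the two drawings: the group on C8. The methoxycarbonyloxy member has an oxygen on C8, and that oxygen leads on to a carbonyl carbon bearing a methoxy group; the formyl member has the carbon of an aldehyde group directly on C8. Everything else is shared. The common partner is the parent nitrile sulfide, with a hydrogen on C2 and N5 between C2 and S7; the formal plus charge is on N5, the formal minus on S7. The alkene has two methyl groups on C6, while C8 carries one hydrogen and the varied group. Two bonds form in each reaction: C2-C6 and S7-C8. None breaks outright. C6-C8 drops to a single bond, and C2-N5, a triple bond in the reactant, is a double bond in the product. So the changed group sits right on a reacting atom: C8, which takes on the new bond to sulfur. Each product is a neutral five-membered ring of three carbons, one nitrogen and one sulfur. Going round, it runs S7, N5, C2, C6, C8, and the drawing gives C8 a defined configuration.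

The energies at both levels rest on the geometries optimised at B3LYP-D3(BJ)/def2-SVP; every barrier below is an electronic energy in the gas phase; either member's barrier starts from the separated molecules; gaps of 1.0 kcal/mol or less are left uncalled.

At B3LYP-D3(BJ)/def2-SVP the calculation gives 6.2 kcal/mol for the methoxycarbonyloxy member and 4.2 kcal/mol for the formyl member; between the two lies a gap of 2.0 kcal/mol, the formyl member being the lower.

The barriers at B3LYP-D3(BJ)/def2-TZVP are 8.7 kcal/mol for the methoxycarbonyloxy member and 6.3 kcal/mol for the formyl member: the two lie 2.4 kcal/mol apart, and the formyl member has the lower barrier.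

The methoxycarbonyloxy member's barrier moves by +2.5 kcal/mol from B3LYP-D3(BJ)/def2-SVP to B3LYP-D3(BJ)/def2-TZVP, the formyl member's by +2.1 kcal/mol; taken as the formyl member's barrier less the methoxycarbonyloxy member's, the gap is -2.0 kcal/mol at B3LYP-D3(BJ)/def2-SVP and -2.4 kcal/mol at B3LYP-D3(BJ)/def2-TZVP, a move of 0.4 kcal/mol.

Taking the counted pairs of the class together, 522 pairs of 364 reactions, a barrier's move has a median size of 2.7 kcal/mol, a gap's move one of 0.4 kcal/mol, and eight of ten gaps move by no more than 0.8 kcal/mol; among the 284 pairs with a called gap at B3LYP-D3(BJ)/def2-SVP the order is the same at B3LYP-D3(BJ)/def2-TZVP for 254, the other way round for none and too close to call for 30; this pair is one of those counted.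

Where a further pair of the class comes in, the gap at B3LYP-D3(BJ)/def2-SVP stands for the gap at B3LYP-D3(BJ)/def2-TZVP, give or take 0.8 kcal/mol in eight cases of ten; a barrier by itself moves by 2.7 kcal/mol in the median, at least twice as far as a gap (0.4 kcal/mol); the 0.8 kcal/mol comes from the spread of the gaps' moves and says nothing of the error of either level.

This pair's own move of the gap, 0.4 kcal/mol, lies within the 0.8 kcal/mol that covers eight cases of ten; and the order stands: the lower barrier is the formyl member's at B3LYP-D3(BJ)/def2-SVP and at B3LYP-D3(BJ)/def2-TZVP.

How often such an estimate holds was counted on some computed cases of the class; for further cases it may hold less often.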